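`c1coc([N+:3](=[CH2:8])[CH-:4][C:10]2=[C:9]([CH3:2])CCC2)c1`

The bonds to be made and broken in this case are H2-C8, which forms, and H2-C2, which breaks, in the reaction `c1coc([N+:3](=[CH2:8])[CH-:4][C:10]2=[C:9]([CH3:2])CCC2)c1>>c1coc([N:3]([CH3:8])/[CH:4]=[C:10]2/CCC[C:9]2=[CH2:2])c1`. The step drawn here, read from left to right, is a [1,6] shift of hydrogen from a methyl group, cis to the dipole on the far carbon of the vinyl group, to the methylene end of a vinyl azomethine ylide, giving an N-methyl-1-aminodiene. On the reactant side, N3 bears a formal positive charge and has a double bond to the methylene carbon C8, a single bond to C4 and a single bond to a furan ring, at the ring carbon next to the oxygen. C4 bears one hydrogen and the formal negative charge, and its other neighbour is C10. C10 and C9 are the doubly bonded pair of a cyclopentene ring, and C9 carries the methyl carbon C2, which holds H2. The carbocycle has five members on both sides. The product carries no formal charges. H2 passes from C2 to C8, which makes C8 a methyl carbon on an amine nitrogen, and C2 is left as a methylene end with two hydrogens. N3-C8 drops to a single bond. C10-C4 rises to a double bond, C9-C10 drops to a single bond, and C2-C9 rises to a double bond, which places one double bond outside the carbocycle at C10 and another at C9. The two levels differ in how the energy is computed, not in the structures: the geometries are those of B3LYP-D3(BJ)/def2-SVP; by reaction energy is meant the difference between the reactant and the product, each at its lowest located minimum; the comparison is of electronic energies in the gas phase. The reaction energy of this step is -31.7 kcal/mol at M06-2X/def2-TZVP, -32.4 kcal/mol at ωB97M-V/def2-TZVP; the shift is -0.7 kcal/mol. For this class (127 counted steps), the median shift is -1.7 kcal/mol and eight of ten fall between -2.6 kcal/mol and -1.0 kcal/mol; this step is among those counted and lies over that span. On a further step of the class, the reaction energy at ωB97M-V/def2-TZVP is estimated as the one at M06-2X/def2-TZVP less 1.7 kcal/mol, usually to within 0.9 kcal/mol, as far as that span reaches from the median; what the margin covers is the shift's spread among the counted steps, not the error of either level; in this class the margin exceeds half of the median shift (0.9 kcal/mol against 1.7 kcal/mol): eight of ten counted steps shift the same way, by anything from -2.6 kcal/mol to -1.0 kcal/mol, so the rule gives the direction rather than the size. On this step: -31.7 kcal/mol less 1.7 kcal/mol gives -33.4 kcal/mol; at ωB97M-V/def2-TZVP the calculation gives -32.4 kcal/mol, 1.0 kcal/mol away, outside the margin; the rule aside, only 0.7 kcal/mol separates the value at M06-2X/def2-TZVP from the value at ωB97M-V/def2-TZVP: the estimate lies further off than that.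

How often such an estimate holds was counted on some computed cases of the class; for further cases it may hold less often.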